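`C[N:6]([C:9](N)=O)[CH:8](C)C`

Note to self on this step: look at the reacting atoms. N6 carries a methyl group, the carbonyl carbon C9 and the isopropyl carbon C8, and has no hydrogen of its own. C8 carries two methyl groups and H8, its lone hydrogen, and is bonded to N6. C9 carries the carbonyl oxygen and an amino group, so the molecule is a urea with one nitrogen bearing three carbons and the other bearing two hydrogens. The step as drawn: `C[N:6]([C:9](N)=O)[CH:8](C)C>>C[N@H+:6]([C:9](N)=O)[C-:8](C)C`.

The steps classed with this one are steps that start from one molecule, taken from two public data sets and computed anew; they share one pattern of bonds with it: a hydrogen-nitrogen bond forms and a carbon-hydrogen bond breaks. Of a structure only the changing bonds, and which of them have an atom in common, decide on membership; 9 non-hydrogen atoms is the largest member's size.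

Start from `C[CH:8](C)[N:6](C)[C:9](N)=O`, a neutral molecule with no formal charge anywhere. One hydrogen changes partner here: H8 leaves C8 and lands on N6, its neighbour, within the one molecule. The drawing has one species on each side. In bond terms, C8-H8 breaks and N6-H8 forms in the same step, and the two bonds share H8. What is new in `C[C-:8](C)[N@H+:6](C)[C:9](N)=O` is N6-H8: N6 now bears four groups, counting the former H8, and a formal positive charge, while C8 bears two methyl groups, N6 and a formal negative charge. The two formal charges stand on bonded atoms, and the product as a whole is neutral.

Barriers from the minimum at the reactant end of the path, in electronic energy, in the gas phase, on geometries optimised at B3LYP-D3(BJ)/def2-SVP. 90.0 kcal/mol at B3LYP/def2-SVP, 89.3 kcal/mol at B3LYP-D3(BJ)/def2-SVP: this step's barrier moves by -0.7 kcal/mol between the two. Over 223 steps of the class, computed alike, that change has a median of -0.2 kcal/mol; its middle eight tenths run from -0.6 kcal/mol to +0.2 kcal/mol: this step lies under the lower end of that span. A small median move, -0.2 kcal/mol: the allowance is what to mind; the barrier at B3LYP-D3(BJ)/def2-SVP of a next step computed alike is estimated by its barrier at B3LYP/def2-SVP with the class's median added, give or take 0.4 kcal/mol: the sum lay that near in eight of ten or more of the steps counted. If nothing is added, this step's barrier at B3LYP/def2-SVP is 0.7 kcal/mol off the one at B3LYP-D3(BJ)/def2-SVP; with the median added the sum reads 89.8 kcal/mol and misses by 0.5 kcal/mol: outside the allowance. This step belongs to the 223 steps counted.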